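`N[CH2:4]O.C=[C:8](C)[C:1](C)=O`

Groups on the reacting atoms, straight off the drawing: C4 carries an amino group, a hydroxyl group and two hydrogens, one of them H4. C1 is a carbonyl carbon with a methyl group on it, and its neighbour C8 carries a methyl group and a methylene end through a carbon-carbon double bond. The whole step as drawn: `N[CH2:4]O.C=[C:8](C)[C:1](C)=O>>C[C:1](=O)[C@H:4](N)O.C=[CH:8]C`. The steps of one class all share one pattern of changing bonds between the same elements; in this step a carbon-carbon bond forms, a carbon-hydrogen bond forms, a carbon-carbon bond breaks and a carbon-hydrogen bond breaks; the members are steps that start from two molecules, taken from a public data set and computed anew. Membership goes by the changing bonds and by which of them share an atom, not by what else the molecules bear; the largest member has 10 non-hydrogen atoms. One molecule is aminomethanol, `N[CH2:4]O`, with C4 as its one carbon. The other, `C=[C:8](C)[C:1](C)=O`, is an unsaturated ketone, and C1-C8 is the single bond between its carbonyl carbon and the alkene carbon. H4 and C1 swap carbons: at one end C4-H4 breaks and C4-C1 forms, at the other C1-C8 breaks and H4-C8 forms. At the saddle point the ring of four atoms runs C4, H4, C8, C1. New in the products: C4 bears the acetyl group in place of H4, giving the ketone `C[C:1](=O)[C@H:4](N)O`, and C8 bears the former H4 in place of that acetyl group, giving propene, `C=CC`. Geometries from B3LYP-D3(BJ)/def2-SVP; on them electronic energies in the gas phase, barriers from the separated molecules. This step's barrier is 77.8 kcal/mol at B3LYP/def2-SVP and 71.4 kcal/mol at B3LYP-D3(BJ)/def2-SVP: it moves by -6.4 kcal/mol. The class's own record, 86 steps computed alike: a median move of -5.7 kcal/mol, eight of ten from -6.9 kcal/mol to -4.4 kcal/mol: this step lies inside that span. The barrier at B3LYP-D3(BJ)/def2-SVP of a next step computed alike is estimated by its barrier at B3LYP/def2-SVP with the class's median added, give or take 1.3 kcal/mol: eight of ten or more of the counted steps lay inside. Taken as it is, this step's barrier at B3LYP/def2-SVP misses the one at B3LYP-D3(BJ)/def2-SVP by 6.4 kcal/mol; once the median is added the distance is 0.7 kcal/mol (the sum: 72.1 kcal/mol): within the allowance. This step is one of the 86 steps counted.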